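How far along its path from the bicyclic lactone to carbon dioxide and the cyclohexadiene does the saddle point of this step lie, and where does that stand among the steps of its class?

In the reaction as drawn, `COC(OC)[C@H]1C[C@@H:6]2[C:4](=O)[O:5][C@H:9]1[CH:8]=[CH:1]2>>O=[C:4]=[O:5].COC(OC)[C@H]1C[CH:6]=[CH:1][CH:8]=[CH:9]1`, the reacting atoms C6 and C9 are the two bridgehead carbons of the reactant, and each bears one hydrogen. C6 carries the carbonyl carbon C4, the alkene carbon C1 and a ring methylene group. C9 carries the lactone oxygen O5, the alkene carbon C8 and a ring methine carbon. That methine carbon bears the dimethoxymethyl group, whose central carbon holds two methoxy groups and one hydrogen. The dimethoxymethyl group stands on a neighbour of C9, then, and the methylene group, which bears two hydrogens and no other substituent, is the neighbour of C6. C4 is bonded to C6 and O5 and bears a carbonyl oxygen as well. C1 and C8 each bear one hydrogen and are joined by the double bond of the reactant. Three two-atom bridges join C6 and C9: C4 with O5, C1 with C8, and the methylene group with the methine carbon. Any two of the three bridges make up a ring, and each such ring has six members. All the species are neutral as drawn.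

As drawn, from left to right, this step is a retro-Diels-Alder loss of carbon dioxide from the bicyclic adduct of a 2-pyrone and an alkene.

Two bonds break in this step: C6-C4 and C9-O5. The unit that leaves holds C4, O5 and the carbonyl oxygen on C4, and it is `O=[C:4]=[O:5]`. In that unit O5-C4 rises to a double bond. The other product is `COC(OC)[C@@H]1[CH:9]=[CH:8][CH:1]=[CH:6]C1`. In its ring C6-C1 rises to a double bond, C8-C9 rises to a double bond, and C1-C8 drops to a single bond. This carbon ring has six members and holds two double bonds joined by one single bond. C6 and C9 each keep their hydrogen and each ends as an alkene carbon: C6 is joined to the methylene group, and C9 is joined to the methine carbon that bears the dimethoxymethyl group.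

At B3LYP-D3(BJ)/def2-SVP in the gas phase: electronic energies, counted from the minimum at the reactant end of the path; a bond's progress is the share made of its change in Wiberg bond order between the path's two ends. 31.7 kcal/mol up to the saddle point, -7.5 kcal/mol from end to end of the path. The saddle point has C6-C4 at 1.78 Å (bond order 0.59) and C9-O5 at 2.20 Å (bond order 0.26). There the two breaking bonds have come 54% of their way on the mean; in its class, 246 steps computed alike, the median is 54% and eight of ten lie between 53% and 55%: this step lies at that median. Of these steps the half with a reaction energy of -9.5 kcal/mol or under has its saddle points at a median of 54%, the other half at 54%: within a point of each other: in this class the two halves do not part; this step is of the less downhill half. Beside two other classes computed alike, from the most downhill on, each with its median reaction energy and the median of how far the bonds have come at its saddle points: a Diels-Alder reaction with an alkyne as the dienophile, 78 steps: -54.9 kcal/mol, 29%; this step's class, 246 steps: -9.5 kcal/mol, 54%; an electrocyclic ring opening of a cyclobutenone to a vinylketene, 709 steps: -1.0 kcal/mol, 59%. Of every 100 steps of this step's class 0 have the bond in C6-C4's place further along at the saddle point, 100 the one in C9-O5's place, and in 0 the two are level or no call can be made; in this step C9-O5 is the further along. A next step of this step's class has one point to allow for around the class's median: eight of ten or more of its steps keep within that.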